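`O=[S:7]1(=O)[CH2:9][CH:8]=[CH:5][CH:1]=[C:4](c2ccc(Br)cc2)[CH2:2]1`

The bonds at stake are C9-S7 and C2-S7, in `O=[S:7]1(=O)[CH2:9][CH:8]=[CH:5][CH:1]=[C:4](c2ccc(Br)cc2)[CH2:2]1>>O=[S:7]=O.Brc1ccc([C:4](/[CH:1]=[CH:5]\[CH:8]=[CH2:9])=[CH2:2])cc1`. The step drawn here, read from left to right, is a cheletropic loss of sulfur dioxide from a 2,7-dihydrothiepine 1,1-dioxide to a hexa-1,3,5-triene whose middle double bond is cis along the chain. On the left stands one molecule, `O=[S:7]1(=O)[CH2:9][CH:8]=[CH:5][CH:1]=[C:4](c2ccc(Br)cc2)[CH2:2]1`: a seven-membered ring of one sulfur and six carbons, with two carbon-carbon double bonds in it. On the right stand two molecules, sulfur dioxide `O=[S:7]=O` and the open-chain triene `[CH2:9]=[CH:8]/[CH:5]=[CH:1]\[C:4](=[CH2:2])c1ccc(Br)cc1`. S7 carries two oxygens and is bonded in the ring to two methylene carbons, C9 and C2, each with two hydrogens. The neighbour of C9 on the ring is C8, which carries one hydrogen; the neighbour of C2 is C4, which carries no hydrogen and bears a phenyl ring with bromine para to C4. C1 and C5, the two ring atoms between C4 and C8, carry one hydrogen each. C9-S7 breaks and C2-S7 breaks, and S7 ends up bonded to its two oxygens alone. No pair of atoms unbonded on the left is bonded on the right. The new bonds on the product side are double bonds between carbons that were already singly bonded: C9-C8 rises to a double bond, C5-C1 rises to a double bond and C4-C2 rises to a double bond. C8-C5 drops to a single bond and C1-C4 drops to a single bond. The six carbons form an open chain in the order C9, C8, C5, C1, C4, C2, with a methylene carbon at each end. The energies are electronic, in the gas phase; each reaction energy is taken between the separate, relaxed molecules of the two sides; the geometries come from B3LYP-D3(BJ)/def2-SVP and stay the same at both levels. From B3LYP-D3(BJ)/def2-SVP to ωB97M-V/def2-TZVP this step's reaction energy goes from 17.2 kcal/mol to 23.4 kcal/mol: a shift of +6.2 kcal/mol. In this class, with 137 steps counted, shifts run from +5.3 kcal/mol to +8.6 kcal/mol in eight cases of ten, with a median of +7.2 kcal/mol; among those counted, this step lies inside that span. As to a further step of the class, the class's rule gives that step's reaction energy at ωB97M-V/def2-TZVP as the one at B3LYP-D3(BJ)/def2-SVP plus 7.2 kcal/mol, usually to within 1.9 kcal/mol, as far as that span reaches from the median; what the margin covers is the shift's spread among the counted steps, not the error of either level. For this step the rule yields 17.2 kcal/mol plus 7.2 kcal/mol, that is 24.4 kcal/mol; at ωB97M-V/def2-TZVP the calculation gives 23.4 kcal/mol, 1.0 kcal/mol away, inside the margin; taken over unchanged, the value at B3LYP-D3(BJ)/def2-SVP would lie 6.2 kcal/mol from the one at ωB97M-V/def2-TZVP.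

How often such an estimate holds was counted on some computed cases of the class; for further cases it may hold less often.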